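`Fc1ccccc1[C:9]#[N+:4][S-:1].C[C:7]#[C:8]CO>>C[c:7]1[s:1][n:4][c:9](-c2ccccc2F)[c:8]1CO`

`Fc1ccccc1[C:9]#[N+:4][S-:1].CS[C:8]#[C:7]C>>CS[c:8]1[c:9](-c2ccccc2F)[n:4][s:1][c:7]1C`

Each of the two reactions drawn here, read from left to right, is a 1,3-dipolar cycloaddition of a nitrile sulfide to an alkyne.

The single change between the two structures lies on C8, an alkyne carbon that gains a bond in the cycloaddition: the hydroxymethyl member carries a hydroxymethyl group there, joined through its methylene carbon, and the methylthio member carries a methylthio group, joined through its sulfur atom. Everything else is common to both. The nitrile sulfide has C9 triply bonded to N4, with the formal positive charge on N4 and the formal negative charge on the terminal atom S1. C9 also carries a phenyl ring with a fluorine on the ring carbon next to the point of attachment. The partner is an internal alkyne with the triple bond C8-C7, and C7 bears a methyl group in each member. Two bonds form: C9-C8 joins the carbon end of the nitrile sulfide to the alkyne, and S1-C7 joins its sulfur end to the other alkyne carbon. No bond breaks as drawn. Each product is an isothiazole, a five-membered ring of one sulfur, one nitrogen and three carbon atoms. The ring runs from S1 through N4, C9, C8 and C7 back to S1, and each ring carbon keeps its substituent.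

The barriers are given in electronic energy, in the gas phase; each structure is the one optimised at B3LYP-D3(BJ)/def2-SVP, whatever the level of its energy; a barrier means, for both members, the height above the separated molecules; which barrier is the lower is said only for gaps over 1.0 kcal/mol.

At B3LYP-D3(BJ)/def2-SVP the barrier is 8.2 kcal/mol for the hydroxymethyl member and 7.5 kcal/mol for the methylthio member; the gap, 0.7 kcal/mol, is too close to call.

The hydroxymethyl member's barrier stands at 11.2 kcal/mol and the methylthio member's at 10.0 kcal/mol at B3LYP-D3(BJ)/def2-TZVP: the methylthio member has the lower barrier, by 1.2 kcal/mol.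

With the change of level the hydroxymethyl member's barrier moves by +3.0 kcal/mol and the methylthio member's by +2.5 kcal/mol; taken as the methylthio member's barrier less the hydroxymethyl member's, the gap is -0.7 kcal/mol at B3LYP-D3(BJ)/def2-SVP and -1.2 kcal/mol at B3LYP-D3(BJ)/def2-TZVP, a move of 0.5 kcal/mol.

For the 312 pairs counted in this class, which 247 reactions make up, barriers move by 2.2 kcal/mol in the median, gaps by 0.2 kcal/mol, each taken without its sign; in eight of ten pairs the gap moves by 0.6 kcal/mol at most; 99 of the pairs have a gap that is called at B3LYP-D3(BJ)/def2-SVP: at B3LYP-D3(BJ)/def2-TZVP the order is kept in 81 of these, turned round in none and too close to call in 18; the count takes in this pair too.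

As for a further pair of this class, take the gap at B3LYP-D3(BJ)/def2-SVP as the estimate of the gap at B3LYP-D3(BJ)/def2-TZVP, usually to within 0.6 kcal/mol; against a gap's 0.2 kcal/mol, a barrier's own median move is 2.2 kcal/mol: twice as much or more; how true either level is lies outside these numbers.

With 0.5 kcal/mol, the move of this pair's gap lies within the allowance of 0.6 kcal/mol; at B3LYP-D3(BJ)/def2-SVP the two are too close to call; at B3LYP-D3(BJ)/def2-TZVP the methylthio member has the lower barrier.

How often such an estimate holds was counted on some computed cases of the class; for further cases it may hold less often.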